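Take `[N:4]1([C:5]([c:6]2cc(c(OC)cc2)OC)=[O:3])[CH2:1]CN(C[C@H:2]1c1ccccc1)/C(=N/C#N)Nc1c(C)cccc1`, case A, and start at the methoxy groups on its benzene ring. That ring ends at C6, which is bonded to the carbonyl carbon C5, and C5 carries O3 and N4, a ring nitrogen of a piperazine. N4 is flanked by C1, a plain methylene, and by C2, which bears a phenyl group; the far nitrogen of the piperazine carries a cyanoguanidine arm ending in a tolyl group. Next take `c1(OCc2c(onc2-c2ccc(cc2)F)C)ccc2[CH2:9][N:7]([C:10](=[O:11])CS(=O)(=O)C)[CH2:8]Cc2n1`, case B, and start at the fluorophenyl group on the methylisoxazole. A methyleneoxy link leads from the isoxazole to a pyridine, which is fused to a saturated ring. The nitrogen of that ring, N7, is bonded to the carbonyl carbon C10, and C10 carries O11 and a methylene bearing a methylsulfonyl group. N7 is flanked by the methylenes C8 and C9; C9 is bonded to the pyridine and C8 to a further methylene.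

The neural network potential OrbMol v2 produced both geometries and energies. Both drawings put a carbonyl carbon on a ring nitrogen, with a ring carbon on each side of that nitrogen. Each shows a turn around the carbon-nitrogen bond of a tertiary amide. Case A has an aryl carbon on the carbonyl and a phenyl group on a flanking carbon, where case B has a methylene on the carbonyl and methylenes on both flanks. These molecules differ in more than the groups beside the axis.

The side of O3 of case A is held by C1 in the form it leaves and by C2 in the form it reaches. The dihedral angle O3-C5-N4-C1 of case A goes from about 5° in the form it leaves to 66° in the transition structure and to about 160° in the form it reaches. C5-N4 of case A goes from 1.38 Å in the form it leaves to 1.44 Å at the transition state and to 1.38 Å in the form it reaches. The sum of the three bond angles at N4 of case A reads about 340° in the transition state, against 357° in the form it leaves and 359° in the form it reaches. C5-C6 of case A is 1.50 Å in the form it leaves, 1.48 Å in the transition state and 1.50 Å in the form it reaches. A turn about C6-C5 of case A comes with the motion. The potential mimics ωB97M-V with def2-TZVPD. In the form it leaves C9 of case B stands on the side of O11, and in the form it reaches C8 does. C10-N7 of case B reads 1.43 Å in the transition state, against 1.35 Å in the form it leaves and 1.35 Å in the form it reaches.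

Barriers count from the starting form, in gas-phase electronic energy. Crossing the saddle takes a barrier of 12.0 kcal/mol for case A and a barrier of 17.3 kcal/mol for case B. Each barrier comes from one starting conformer only. The end minus the start of case A comes to 0.8 kcal/mol, and the two count as level. One transition state was found in each molecule, and others may exist. End minus start of case B comes to 0.5 kcal/mol, and the two count as level. Case B has the higher barrier, 5.3 kcal/mol above that of case A.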